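`c1ccc([C:3]([CH:6]=[C:9]=[O:8])=[O:10])cc1.[CH:7]#[CH:4]>>c1ccc(-[c:3]2[cH:6][c:9](=[O:8])[cH:4][cH:7][o:10]2)cc1`

`CC(=O)OC[C:3](=[O:10])[CH:6]=[C:9]=[O:8].[CH:7]#[CH:4]>>CC(=O)OC[c:3]1[o:10][cH:7][cH:4][c:9](=[O:8])[cH:6]1`

Each of the two reactions drawn here, read from left to right, is a [4+2] cycloaddition of an alpha-oxoketene with an alkyne to a 4H-pyran-4-one.

The two structures differ at one place: C3 carries a phenyl ring in the phenyl member and an acetoxymethyl group in the acetoxymethyl member. The reacting chain of each alpha-oxoketene runs from the ketone oxygen O10 through the carbonyl carbon C3 and the methine carbon C6 to the ketene carbon C9, which carries O8. The partner in both members is ethyne, with its triple bond C7-C4. Two bonds form, O10-C7 and C9-C4, and no bond breaks. C3-C6 rises to a double bond, O10-C3 drops to a single bond and C6-C9 drops to a single bond, while C7-C4 passes from a triple to a double bond. C3 itself takes part in neither new bond, but it is bonded directly to O10, one end of the new bond O10-C7. In the phenyl member a carbon of the benzene ring is joined to C3; in the acetoxymethyl member a methylene carbon is joined to C3 and bears the acetate oxygen. Each product holds a six-membered ring with one ring oxygen. In it, C9 stands opposite O10 and carries O8 as its carbonyl oxygen, and the varied group stays on C3, between O10 and C6.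

A barrier means, for both members, the height above the separated molecules; no structure is optimised anew for either level: the geometries are those of B3LYP-D3(BJ)/def2-SVP; the barriers are given in electronic energy, in the gas phase; at 1.0 kcal/mol or less a gap counts as too close to call.

At B3LYP/def2-SVP the barrier is 19.4 kcal/mol for the phenyl member and 20.0 kcal/mol for the acetoxymethyl member; at 0.6 kcal/mol apart the two are too close to call.

For the phenyl member the barrier at B3LYP-D3(BJ)/def2-SVP is 14.7 kcal/mol, for the acetoxymethyl member it is 15.9 kcal/mol; between the two lies a gap of 1.2 kcal/mol, the phenyl member being the lower.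

Set against B3LYP/def2-SVP, B3LYP-D3(BJ)/def2-SVP moves the phenyl member's barrier by -4.7 kcal/mol and the acetoxymethyl member's by -4.1 kcal/mol; the gap, the acetoxymethyl member's barrier less the phenyl member's, goes from +0.6 kcal/mol to +1.2 kcal/mol: a move of 0.6 kcal/mol.

Among 299 counted pairs that 216 reactions of the class form, a gap moves by 0.3 kcal/mol in the median where a barrier moves by 5.7 kcal/mol (sizes alone), and by 0.6 kcal/mol or less in eight pairs of ten; where the gap is called at B3LYP/def2-SVP, in 177 pairs, the order holds at B3LYP-D3(BJ)/def2-SVP in 172, turns in none and is too close to call in 5; this pair is among those counted.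

With a further pair of the class in view, take the gap at B3LYP/def2-SVP as the estimate of the gap at B3LYP-D3(BJ)/def2-SVP, usually to within 0.6 kcal/mol; a barrier by itself moves by 5.7 kcal/mol in the median, at least twice as far as a gap (0.3 kcal/mol); what is counted is what the change of level does to a pair's gap, not the error of either level.

The gap of this pair moves by 0.6 kcal/mol, which lies within the 0.6 kcal/mol that covers eight cases of ten; at B3LYP/def2-SVP the two are too close to call; at B3LYP-D3(BJ)/def2-SVP the phenyl member has the lower barrier.

How often such an estimate holds was counted on some computed cases of the class; for further cases it may hold less often.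

The barriers are better taken from ωB97M-V/def2-TZVP, which on the same geometries gives 22.7 kcal/mol for the phenyl member and 22.5 kcal/mol for the acetoxymethyl member. By those values the two barriers are too close to rank.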